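Bonds to sort out before anything else. In `CO[C:7](=[CH2:5])[CH-:2][N+:3](C(F)F)=[CH2:6]>>CO[C:7]1=[CH:2][N:3](C(F)F)[CH2:6][CH2:5]1` the one bond to make is C6-C5, and no bond breaks outright. On the left, C5 and C6 are the two methylene ends of an open chain: C5 is double-bonded to C7, and C6 is double-bonded to N3. C7 carries the methoxy group, N3 carries the difluoromethyl group and the formal positive charge, and C2, the carbon between C7 and N3, carries the formal negative charge. On the right both charges are gone. C2-C7 rises to a double bond. N3-C6 drops to a single bond, and C7-C5 drops to a single bond as well. The ring drawn in the product has five atoms: C7, C2, N3, C6 and C5. The step drawn here, read from left to right, is a 1,5-electrocyclisation of a C-vinyl azomethine ylide.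

Open points for this closure: how high is the barrier, how far does that number differ from level to level, and what does the reaction energy come to? The saddle point and the minima on both sides were optimised at B3LYP-D3(BJ)/def2-SVP in the gas phase, and every other level here is a single point on those geometries. One convention to keep straight: unless something else is named, an energy here is an electronic energy at B3LYP-D3(BJ)/def2-SVP in the gas phase and a barrier is counted from the reactant at its lowest located minimum.

Shifts come ahead of the barriers themselves, one level after another. The first single point is M06-2X/6-311+G(d,p). From B3LYP-D3(BJ)/def2-SVP to M06-2X/6-311+G(d,p)//B3LYP-D3(BJ)/def2-SVP the barrier, counted from the reactant at its lowest located minimum, moves by 0.5 kcal/mol: the two values count as about the same; both barriers are in electronic energy in the gas phase. The second single point is PBE0-D3(BJ)/def2-TZVP. From B3LYP-D3(BJ)/def2-SVP to PBE0-D3(BJ)/def2-TZVP//B3LYP-D3(BJ)/def2-SVP the barrier, counted from the reactant at its lowest located minimum, falls by 1.1 kcal/mol; both barriers are in electronic energy in the gas phase. The third single point is ωB97X-D/def2-TZVP. From B3LYP-D3(BJ)/def2-SVP to ωB97X-D/def2-TZVP//B3LYP-D3(BJ)/def2-SVP the barrier, counted from the reactant at its lowest located minimum, falls by 1.3 kcal/mol; both barriers are in electronic energy in the gas phase.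

Now the barriers, in the same order. Starting from the optimisation's own level, the calculation gives a barrier that comes to 10.3 kcal/mol above the reactant at its lowest located minimum, in electronic energy at B3LYP-D3(BJ)/def2-SVP in the gas phase. The first single point then has a barrier that comes to 9.8 kcal/mol above the reactant at its lowest located minimum, in electronic energy at M06-2X/6-311+G(d,p)//B3LYP-D3(BJ)/def2-SVP in the gas phase. The second has a barrier that comes to 9.2 kcal/mol above the reactant at its lowest located minimum, in electronic energy at PBE0-D3(BJ)/def2-TZVP//B3LYP-D3(BJ)/def2-SVP in the gas phase. The third has a barrier that comes to 9.0 kcal/mol above the reactant at its lowest located minimum, in electronic energy at ωB97X-D/def2-TZVP//B3LYP-D3(BJ)/def2-SVP in the gas phase.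

Last, the product end of the path, the closed ring set against the open chain, again in the same order. For the optimisation's own level there is a -44.7 kcal/mol reaction energy between the reactant and the product, each at its lowest located minimum, in electronic energy at B3LYP-D3(BJ)/def2-SVP in the gas phase. The first single point has a -51.2 kcal/mol reaction energy between the reactant and the product, each at its lowest located minimum, in electronic energy at M06-2X/6-311+G(d,p)//B3LYP-D3(BJ)/def2-SVP in the gas phase. The second has a -49.6 kcal/mol reaction energy between the reactant and the product, each at its lowest located minimum, in electronic energy at PBE0-D3(BJ)/def2-TZVP//B3LYP-D3(BJ)/def2-SVP in the gas phase. The third has a -52.1 kcal/mol reaction energy between the reactant and the product, each at its lowest located minimum, in electronic energy at ωB97X-D/def2-TZVP//B3LYP-D3(BJ)/def2-SVP in the gas phase.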